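Notes to self on the fragmentation of `C[C:6](C)([CH3:1])[CH:5](O)[CH:4]=O`. Start from what is drawn. C6 is a quaternary carbon: it carries three methyl groups, one of which is C1, and its fourth bond goes to C5. C5 carries a hydroxyl group and a hydrogen, and it sits between C6 and the aldehyde carbon C4. C4 has its carbonyl oxygen and one hydrogen. The products are `C[C:6](C)=[CH:5]O` and `O=[CH:4][CH3:1]`. Reading one side against the other: C6-C1 breaks, C5-C4 breaks, C1-C4 forms, and C6-C5 rises to a double bond. So a methyl group moves from C6 to C4 and the molecule splits in two. At the transition state the reacting atoms C1, C6, C5 and C4 form a ring of four atoms.

What would one expect from the structures alone? The forecaster reasoned that a transfer of a saturated carbon group within so small a ring should be costly, because the migrating methyl would have to bond to two carbons at once. It thought that the hydroxyl group on C5 and the two remaining methyl groups on C6 could ease this somewhat by stabilising positive character, and that the carbonyl oxygen could take up electron density. The forecaster still expected a very high barrier. On the sequence, the forecaster pictured the departure of the methyl from C6 as the leading motion, with C5-C4 expected to stay largely intact until the enol double bond develops. The forecaster judged that the transition state should lie about midway, since much bond breaking would have to be balanced against only partial bond making. It expected no intermediate, so the path should go through a single transition state.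

Now along the path, from the reactant end. Conventions, noted once: the level is B3LYP-D3(BJ)/def2-SVP in the gas phase and the energies are given in electronic energy, unless something else is named; a barrier is counted from the minimum at the reactant end of the path. Also, by bond order is meant the Wiberg bond order in the IAO basis.

At the opening point, the thing to look at is where the migrating methyl stands between its old and its new carbon, and what C5-C4 is doing: at 25% of the stretch of the path in which the bonds change the electronic energy at B3LYP-D3(BJ)/def2-SVP in the gas phase is 63.7 kcal/mol above the minimum at the reactant end of the path, with C1-C4 at 2.15 Å (bond order 0.21), C6-C1 at 2.13 Å (0.67), C5-C4 at 1.53 Å (0.92).

Where does the top of the path lie? In the calculation, the transition state comes at 46% of the stretch of the path in which the bonds change. The climb comes out as a barrier of 78.0 kcal/mol in electronic energy above the minimum at the reactant end of the path at B3LYP-D3(BJ)/def2-SVP in the gas phase. A single-point energy on the same geometries gives a barrier of 81.9 kcal/mol in electronic energy above the minimum at the reactant end of the path at ωB97M-V/def2-TZVP//B3LYP-D3(BJ)/def2-SVP in the gas phase. On the height, the blind forecast of 65.0 kcal/mol for the barrier in electronic energy above the minimum at the reactant end of the path at B3LYP-D3(BJ)/def2-SVP in the gas phase came out 13.0 kcal/mol too low. Regarding the place of the saddle point, the blind forecast that the transition state would be central holds: judged by how far the bond changes have come, the transition state is central.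

Do the bonds change one by one? The markers for the two breaking bonds: C6-C1 reaches half of its change at 35% of the stretch of the path in which the bonds change, while C5-C4 reaches half of its change at 65% of that stretch. The blind forecast that C6-C1 would change before C5-C4 along the path holds: along the path C6-C1 changes before C5-C4. For the new bond, along the path C1-C4 changes before C5-C4.

Past the top, check whether the methyl has arrived on C4 and how the link from C5 to C4 stands: at 73% of the stretch of the path in which the bonds change the electronic energy at B3LYP-D3(BJ)/def2-SVP in the gas phase is 51.2 kcal/mol above the minimum at the reactant end of the path, with C1-C4 at 1.56 Å (bond order 0.96), C6-C1 at 2.49 Å (0.01), C5-C4 at 1.90 Å (0.36).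

Is there any resting place on the way? The blind forecast that the path would run in one stage holds: the path runs in one stage.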